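`CC(=O)OC[C:3]#[N+:8][N-:6][CH:9]=[CH2:5]`

How much of the new C3-C5 bond exists when this molecule stands at its saddle point? I begin with the drawing: `CC(=O)OC[C:3]#[N+:8][N-:6][CH:9]=[CH2:5]>>CC(=O)OC[C:3]1=[N:8][N:6]=[CH:9][CH2:5]1`. As drawn, from left to right, this step is a 1,5-electrocyclisation of an N-vinyl nitrile imine. I read the chain atom by atom. C3 carries the ester group through a methylene link. From C3 the chain runs to N8, N6, C9 and the methylene end C5. C3-C5 forms, and no bond breaks. The product has a five-membered ring. Next I tally the drawn changes. N6-C9 rises to a double bond. C9-C5 drops to a single bond. C3-N8 is drawn triple in the reactant and double in the product. That leaves me four questions. How far apart are C3 and C5 at the saddle point? How far has each neighbouring bond moved by then? Does charge shift on either closing carbon? How high is the climb?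

I fix my terms. The charges are IAO charges and the bond orders are of Wiberg's kind, in the IAO basis, at B3LYP-D3(BJ)/def2-SVP. I go to the saddle point, which has a single imaginary frequency of 408i cm-1. The structure there shows C3-C5 measuring 2.41 Å at the transition state. The product end has C3-C5 measuring 1.50 Å at the product end of the path. The ring bond carries a bond order of 0.32 for C3-C5 at the transition state. C3-C5 has covered 25% of the way to its product bond order. I look along the chain and find a bond order of 1.34 for N6-C9, a bond order of 1.58 for C9-C5 and a bond order of 1.37 for N6-N8. The remaining bond stands at a bond order of 1.99 for C3-N8. The transition state is early. The path has a single stage.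

Now the two closing carbons. The calculation has a charge of -0.05 e on C3 at the reactant end of the path and a charge of 0.02 e on C3 at the transition state. For the methylene end I read a charge of -0.34 e on C5 at the reactant end of the path and a charge of -0.34 e on C5 at the transition state.

Now the climb. What follows is free energy (low modes after Grimme, 1 atm) at PBE0-D3(BJ)/def2-SVP on geometries from B3LYP-D3(BJ)/def2-SVP in the gas phase wherever nothing else is named, with each barrier counted from the reactant at its lowest located minimum. The calculation gives a barrier of 16.4 kcal/mol in free energy (low modes after Grimme, 1 atm) above the reactant at its lowest located minimum at PBE0-D3(BJ)/def2-SVP//B3LYP-D3(BJ)/def2-SVP in the gas phase. Where does the step end? It finishes with a -40.7 kcal/mol reaction energy in free energy (low modes after Grimme, 1 atm) between the separate, relaxed molecules of the two sides at PBE0-D3(BJ)/def2-SVP//B3LYP-D3(BJ)/def2-SVP in the gas phase.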